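Read from the structures in `COC(=O)[C:4]1=[C:6](c2ccc(C#N)cc2)[CH2:9][N:2]=[N:7][CH2:8]1>>COC(=O)[C:4]([C:6](c1ccc(C#N)cc1)=[CH2:9])=[CH2:8].[N:2]#[N:7]`, the carbon atoms of the reacting ring carry two groups: C4 bears a methyl ester group, bonded through its carbonyl carbon, and C6 bears a phenyl ring with a cyano group in the para position. These two substituted atoms are neighbours, joined by the ring double bond C4-C6. The other two ring carbons, C8 and C9, are methylene groups with no substituent: C8 is attached to C4 and stands next to the ester-bearing carbon, and C9 is attached to C6 and stands next to the aryl-bearing carbon. Each methylene carbon also holds one nitrogen: C8 is bonded to N7 and C9 to N2, and N2 and N7 are joined by a double bond and bear no substituent. Counting round the ring gives C4, C6, C9, N2, N7, C8 and back to C4: six atoms, four of them carbon and two nitrogen. The two methylene carbons differ in their neighbours, one group standing beside C8 and the other beside C9.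

The step drawn here, read from left to right, is a retro-Diels-Alder loss of dinitrogen from a 3,6-dihydropyridazine to a diene.

Two bonds break in this step, C9-N2 and C8-N7, and these are the two carbon-nitrogen bonds of the ring. Their loss opens the ring at both nitrogens and sets N2 and N7 free as a separate molecule, in which the ring's nitrogen-nitrogen double bond has become the triple bond of dinitrogen. On the carbon side, C9-C6 rises to a double bond and C4-C8 rises to a double bond, while C6-C4 drops to a single bond. The four carbons stay connected as the open chain C8, C4, C6, C9, with a double bond at each end, and this chain is the diene. In the diene, C8 and C9 are terminal methylene carbons, C4 still bears the ester group and C6 still bears the aryl ring, so the two substituents stand on the two inner carbons. The bonds inside the ester group, the phenyl ring and the cyano group are the same on both sides of the reaction as drawn.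

At B3LYP-D3(BJ)/def2-SVP in the gas phase: electronic energies, counted from the minimum at the reactant end of the path; a bond's progress is the share made of its change in Wiberg bond order between the path's two ends. 9.9 kcal/mol is the barrier, -32.3 kcal/mol the reaction energy. The saddle point has C9-N2 at 1.96 Å (bond order 0.51) and C8-N7 at 1.73 Å (bond order 0.65). On the mean the two breaking bonds have come 39% of their way at the saddle point; the 274 steps of its class computed alike show a median of 38%, eight of ten between 35% and 41%: this step lies inside that span. Cut in two at their median reaction energy, -31.5 kcal/mol, these steps stand so: the more downhill half has its saddle points at a median of 38%, the other half at 39%: within a point of each other: in this class the two halves do not part; this step is of the more downhill half. Beside two other classes computed alike, from the most downhill on, each with its median reaction energy and the median of how far the bonds have come at its saddle points: this step's class, 274 steps: -31.5 kcal/mol, 38%; a retro-Diels-Alder loss of an alkene from a bicyclooctadiene to an arene, 43 steps: -10.3 kcal/mol, 50%; a cheletropic loss of sulfur dioxide from a 3-sulfolene to a diene, 408 steps: +1.1 kcal/mol, 54%. A next step of this step's class has 3 points to allow for around the class's median: eight of ten or more of its steps keep within that. On the same geometries the more reliable ωB97M-V/def2-TZVP gives this step a reaction energy of -37.8 kcal/mol. At ωB97M-V/def2-TZVP the median reaction energy for this step's class would be about -36 kcal/mol in place of -31.5 kcal/mol. At ωB97M-V/def2-TZVP the median reaction energy for the cheletropic loss of sulfur dioxide from a 3-sulfolene to a diene would be about +14 kcal/mol in place of +1.1 kcal/mol.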